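Start with me at the reactant end of the path, before any bond has started to change: `COC(=O)OC[CH2:3][C:5](=O)[CH:4]=[N+:2]=[N-:7]>>COC(=O)OC[CH2:3][CH:4]=[C:5]=O.[N:2]#[N:7]`. As drawn, from left to right, this step is a Wolff rearrangement.

What are you looking at on the left? The molecule is `COC(=O)OC[CH2:3][C:5](=O)[CH:4]=[N+:2]=[N-:7]`, a diazo ketone with a methyl carbonate group at the far end of its chain. Walk along the reacting atoms with me. C3 is a methylene carbon with two hydrogens, and it is bonded to the carbonyl carbon C5. C5 holds its oxygen and is bonded on its other side to C4. C4 bears one hydrogen and the diazo group. Within that group, N2 is attached to C4 and carries the formal positive charge, while N7 is the terminal nitrogen and carries the formal negative charge.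

What sits next to the reacting atoms? C3 bears a second methylene group, and that methylene is bonded to an oxygen of the methyl carbonate group. The carbonate group keeps all its bonds as drawn.

And what do you find on the right? There are two molecules, the ketene `COC(=O)OCCC=C=O` and dinitrogen `N#N`.

Which bonds must change to get from one side to the other? You can read them off the atoms. C3 is bonded to C5 on the left and to C4 on the right, so C3-C5 breaks and C3-C4 forms. N2 is bonded to C4 on the left and stands in dinitrogen on the right, so C4-N2 breaks. That makes one bond formed and two broken. Two other bonds change their order. C5-C4 rises to a double bond, the carbon-carbon double bond of the ketene. N2-N7 rises to a triple bond, and the two nitrogens leave as a molecule of their own. In the ketene, C4 keeps its hydrogen and now bears C3, and C5 keeps its oxygen.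

Where on the path between these two ends does the saddle point lie?

A bond's progress is the share made of its change in Wiberg bond order from end to end of the path; the energies, electronic, in the gas phase, at B3LYP-D3(BJ)/def2-SVP, count from the minimum at the reactant end of the path. 44.4 kcal/mol is the barrier, -23.4 kcal/mol the reaction energy. The saddle point in numbers: C3-C4 2.20 Å (bond order 0.18), C3-C5 1.59 Å (bond order 0.80) and C4-N2 2.21 Å (bond order 0.21). The 90 steps of its class, computed alike, have a median of 40% for how far the three forming and breaking bonds have come at the saddle point, and eight of ten lie between 39% and 41%; here it is 40% on the mean: this step lies at that median. Halved at the median of their reaction energies, -23.2 kcal/mol, these steps show a median of 40% at the saddle points of the more downhill half and of 40% in the other half: within a point of each other: in this class the two halves do not part; this step is of the more downhill half. Its class beside two others computed alike, in the order of their median reaction energies; each gives that median and the median of how far the bonds have come at the saddle points: a diimide reduction of an alkene, 222 steps: -71.4 kcal/mol, 21%; this step's class, 90 steps: -23.2 kcal/mol, 40%; a retro-Diels-Alder loss of an alkyne from a 7-oxanorbornadiene to a furan, 90 steps: +11.2 kcal/mol, 60%. On a next step of this step's class allow for one point to either side of the class's median: eight of ten or more of its steps lie within that. On the same geometries the more reliable ωB97M-V/def2-TZVP gives this step a barrier of 34.0 kcal/mol and a reaction energy of -33.8 kcal/mol. At ωB97M-V/def2-TZVP the median reaction energy for this step's class would be about -33 kcal/mol in place of -23.2 kcal/mol.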